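What does it cost to close this ring, and where between reactant and product does its transition state lie? The step as drawn is `Br[C:7]#[N+:2][O-:4].CO[C@H](C)[CH:8]=[O:9]>>CO[C@H](C)[C@H:8]1[O:4][N:2]=[C:7](Br)[O:9]1`. The step drawn here, read from left to right, is a 1,3-dipolar cycloaddition of a nitrile oxide to a carbonyl group. Partner A is `[O-:4][N+:2]#[C:7]Br`, which bears N2, O4 and C7, and partner B is `CO[C@H](C)[CH:8]=[O:9]`, which bears C8 and O9.

Start with the drawing. In partner A, C7 carries the bromine and a triple bond to N2; N2 bears the formal positive charge and O4 the formal negative one. In partner B, C8 and O9 are the two ends of the carbonyl group, and C8 is joined to a carbon that bears a methoxy group and a methyl group. Two bonds have to form: C7-O9 and O4-C8. O9-C8 drops to a single bond, and C7-N2 drops to a double bond. The product is a ring of five atoms, C8, O4, N2, C7 and O9, with the bromine still on C7.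

How long are the two new bonds at the transition state? C7-O9 at the transition state, 2.00 Å, is shorter than O4-C8, 2.13 Å. For scale, the ring in the product has a C7-O9 distance of 1.35 Å at the product end of the path and an O4-C8 distance of 1.43 Å. A careful reader wants a second measure beside the lengths. The charges are IAO charges and the bond orders are of Wiberg's kind, in the IAO basis, at B3LYP-D3(BJ)/def2-SVP.

Which of the two new bonds has come further? C7-O9 stands at 27% of its change in bond order at the transition state, and O4-C8 stands at 30% of its change in bond order. O4-C8 and C7-O9 are about equally far along at the transition state. And the old bonds? The same structure holds C7-N2 with a bond order of 2.10 at the transition state and O9-C8 with a bond order of 1.58. Where does that place this point on the path? This is an early transition state, and along the path the bonds change in one stage.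

Does charge pass between the partners on the way there? Partner A has given up 0.05 e of charge at the transition state, and partner B has taken up 0.05 e of charge at the transition state.

Now the cost, which needs a convention. Unless something else is named, an energy here is an electronic energy at PBE0-D3(BJ)/def2-TZVP on geometries from B3LYP-D3(BJ)/def2-SVP in the gas phase and a barrier is counted from the complex of the two partners. The calculation gives a 14.4 kcal/mol barrier in electronic energy above the complex of the two partners at PBE0-D3(BJ)/def2-TZVP//B3LYP-D3(BJ)/def2-SVP in the gas phase.

What does each partner pay to bend into shape? The electronic distortion energy of partner B at B3LYP-D3(BJ)/def2-SVP in the gas phase, 5.5 kcal/mol, is smaller than that of partner A, 21.0 kcal/mol. What comes back once the two interact? The 21.0 kcal/mol of electronic energy to distort partner A, the 5.5 kcal/mol of electronic energy to distort partner B and the electronic interaction energy of -18.4 kcal/mol between them add up to the barrier of 8.1 kcal/mol in electronic energy above the separated molecules at B3LYP-D3(BJ)/def2-SVP in the gas phase.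

Where does the step end? The path closes with a -38.7 kcal/mol reaction energy in electronic energy between the minima at the two ends of the path at PBE0-D3(BJ)/def2-TZVP//B3LYP-D3(BJ)/def2-SVP in the gas phase.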